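`COC(=O)[C:9]1=[C:2](c2ccccc2F)[N:1](C)[C:6](=[O:4])[C:10]1=[O:5]>>COC(=O)[C:9](/[C:2](c1ccccc1F)=[N:1]/C)=[C:10]=[O:5].[C-:6]#[O+:4]`

`CCO[C:2]1=[C:9](C(=O)OC)[C:10](=[O:5])[C:6](=[O:4])[N:1]1C>>CCO/[C:2]([C:9](C(=O)OC)=[C:10]=[O:5])=[N:1]\C.[C-:6]#[O+:4]`

Taken from left to right as drawn, the one reaction is a loss of carbon monoxide from a pyrrole-2,3-dione to an imidoylketene and so is the other.

The single change between the two structures: C2 carries a 2-fluorophenyl ring in the 2-fluorophenyl member and an ethoxy group in the ethoxy member. Left-hand side of each reaction: one molecule, a five-membered ring of one nitrogen and four carbons, with two neighbouring ring carbonyl groups. Right-hand side of each: two molecules, an open-chain imidoylketene and carbon monoxide. The labels mean the same atoms in both members, so one pass covers the bonds. Two bonds are gone: N1-C6 and C6-C10. On the right, C6 and O4 make up the carbon monoxide, and C6-O4 rises to a triple bond. No new pair of atoms is bonded on the right; the gain there is in bond order between atoms already joined. N1-C2 rises to a double bond. C10-C9 rises to a double bond, giving the ketene chain C9, C10, O5. C9-C2 drops to a single bond.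

Where does the changed group sit? On C2, on both sides, directly on an atom whose bonds change. C2 has N1 and C9 as neighbours in the ring and again in the imidoylketene. In the 2-fluorophenyl member, a ring carbon is bonded to C2, and the fluorine stands on the ring carbon next to that one. In the ethoxy member, the ethoxy oxygen is bonded to C2.

Structures are not part of the comparison: reactants and products are the gas-phase ones in both media; what is compared throughout is the electronic reaction energy at B3LYP-D3(BJ)/def2-SVP; both reaction energies are defined alike: the difference between the separate, relaxed molecules of the two sides, with the left-hand side subtracted; which member has the lower, that is the more negative, reaction energy is said only for differences above 1.0 kcal/mol.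

In the gas phase the 2-fluorophenyl member shows a reaction energy of 39.1 kcal/mol, the ethoxy member one of 41.6 kcal/mol; the two differ by 2.5 kcal/mol, with the 2-fluorophenyl member the lower.

In a conductor-like polarizable continuum model of acetonitrile the reaction energy of the 2-fluorophenyl member is 44.9 kcal/mol and that of the ethoxy member 46.8 kcal/mol; the two differ by 1.9 kcal/mol, with the 2-fluorophenyl member the lower.

The difference, the ethoxy member's reaction energy less the 2-fluorophenyl member's, is itself a reaction energy: that of a formal exchange, the ethoxy member's reaction run forwards and the 2-fluorophenyl member's run backwards.

Between the gas phase and the conductor-like model of acetonitrile the shifts in reaction energy are +5.8 kcal/mol for the 2-fluorophenyl member, +5.2 kcal/mol for the ethoxy member; the difference was +2.5 kcal/mol and becomes +1.9 kcal/mol: a change of 0.6 kcal/mol.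

The count for this class covers 202 pairs built from 139 reactions: one reaction energy shifts by 4.5 kcal/mol and a pair's difference by 0.7 kcal/mol (median sizes); in eight pairs out of ten the difference changes by 1.6 kcal/mol at most; of 150 pairs with a lower member in the gas phase, that member is still the lower in the conductor-like model of acetonitrile in 135, the other one in none, and the call is too close in 15; that count includes this pair.

If the pair is a new one of this class, take the difference as it stands in the gas phase and use that value in the conductor-like model of acetonitrile: eight pairs out of ten stay within 1.6 kcal/mol; the ranking is kept in 135 of 150 ranked pairs; single reaction energies are shifted at least twice as much, 4.5 kcal/mol against 0.7 kcal/mol in the median; agreement between the two settings is counted; the accuracy of the continuum model is a separate matter.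

This pair: a change of 0.6 kcal/mol in the difference, within the 1.6 kcal/mol that covers eight pairs in ten; the 2-fluorophenyl member stays the lower member, in the gas phase and in the conductor-like model of acetonitrile.

How often such an estimate holds was counted on some computed cases of the class; for further cases it may hold less often.

With the geometries unchanged, a better level, ωB97M-V/def2-TZVP, gives gas-phase reaction energies of +28.4 kcal/mol for the 2-fluorophenyl member and +30.8 kcal/mol for the ethoxy member.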